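We put on the board what the forecaster saw: `CCOC(=O)[C:3]([O:9][CH2:5][CH:7]=[CH2:4])=[CH2:6]>>CCOC(=O)[C:3](=[O:9])[CH2:6][CH2:4][CH:7]=[CH2:5]`. The forecaster thought at once that the ester group on C3 would pull density out of the enol double bond. The step drawn here, read from left to right, is a Claisen-type [3,3]-sigmatropic rearrangement of an allyl vinyl or allyl aryl ether, sulfide or amine.

Let us read the drawing slowly. On the left, C3 carries the ester group and the oxygen O9, and it has a double bond to the methylene carbon C6. O9 is joined to C5, a methylene carbon bonded to C7, and C7 has a double bond to the terminal carbon C4. On the right, O9 is a carbonyl oxygen on C3, C6 is bonded to C4, and the double bond lies between C7 and C5. So C6-C4 forms and O9-C5 breaks. C3-O9 rises to a double bond and C6-C3 drops to a single bond. C7-C4 drops to a single bond and C5-C7 rises to a double bond.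

The forecaster argued that the ester group should stabilise the charge building on the carbonyl-like fragment as the allyl oxygen starts to depart. It expected a barrier under that of the unsubstituted allyl vinyl ether. It expected O9-C5 to be stretched well beyond its normal length and C6-C4 to be long. It reasoned that making the new carbonyl out of an enol ether should make the step clearly downhill, and that this alone would push the saddle toward the reactant side. It also expected an entropic cost for locking the flexible allyl chain into the ring. The forecaster concluded that the barrier should come from a balance of these effects. It judged that both partial bonds would stand roughly midway in their change, and that the transition state would be central.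

Now we turn to the calculation. Its path runs through a chair: the six atoms of the ring in which the bonds form and break lie roughly as in the chair form of cyclohexane.

We look at the closing bond from its far end, where we find a C6-C4 distance of 1.54 Å at the product end of the path. The optimised structure of the saddle point then has a C6-C4 distance of 2.29 Å at the transition state; the forecast of 2.30 Å for C6-C4 is 0.01 Å longer than the calculated value and counts as a hit.

On the oxygen side, the path sets out with an O9-C5 distance of 1.44 Å at the reactant end of the path. In the calculation we then meet an O9-C5 distance of 1.89 Å at the transition state. The forecast of 1.95 Å for O9-C5 is 0.06 Å longer than the calculated value and counts as a hit.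

Now for the climb, and the convention goes on the board beforehand: unless something else is named, an energy here is a free energy (harmonic, 1 M) at ωB97M-V/def2-TZVP on geometries from B3LYP-D3(BJ)/def2-SVP in the gas phase, and a barrier is counted from the reactant at its lowest located minimum. The calculation gives a 29.8 kcal/mol barrier in free energy (harmonic, 1 M) above the reactant at its lowest located minimum at ωB97M-V/def2-TZVP//B3LYP-D3(BJ)/def2-SVP in the gas phase; the blind forecast of 26.0 kcal/mol for the barrier in free energy (harmonic, 1 M) above the reactant at its lowest located minimum at ωB97M-V/def2-TZVP//B3LYP-D3(BJ)/def2-SVP in the gas phase lies 3.8 kcal/mol under the calculated value. Across the whole step we have a reaction energy in free energy (harmonic, 1 M) between the separate, relaxed molecules of the two sides at ωB97M-V/def2-TZVP//B3LYP-D3(BJ)/def2-SVP in the gas phase that comes to -17.8 kcal/mol.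

One more convention joins the first: bond orders are Wiberg bond orders in the IAO basis and charges are IAO charges, at B3LYP-D3(BJ)/def2-SVP. We take the charges atom by atom. On the oxygen we find O9 with a charge of -0.35 e at the reactant end of the path and O9 with a charge of -0.40 e at the transition state. Its partner in the breaking bond has C5 with a charge of -0.04 e at the reactant end of the path and C5 with a charge of -0.12 e at the transition state. The carbons of the new bond come next, with C6 with a charge of -0.30 e at the reactant end of the path and C6 with a charge of -0.28 e at the transition state, and then C4 with a charge of -0.27 e at the reactant end of the path and C4 with a charge of -0.22 e at the transition state.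

So how far have the bonds come? The two bonds drawn as forming and breaking stand at C6-C4 with a bond order of 0.34 and O9-C5 with a bond order of 0.46. Around the ring we read C3-O9 with a bond order of 1.36 and C5-C7 with a bond order of 1.37. Beside them stand C6-C3 with a bond order of 1.46 and C7-C4 with a bond order of 1.54. C6-C4 has made 34% of its change in bond order. O9-C5 has made 50% of its change in bond order. On average the two forming and breaking bonds stand at 42% of their change in bond order. Along the path the bonds change in one stage. The blind forecast that the transition state would be central holds: the saddle point is central.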